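`CC(C)(C)O[C@@H:5]1[CH2:6][C:4](C(F)(F)F)=[N:8]1`

Start with what hangs on the four-membered ring. C5 carries a tert-butoxy group through oxygen, plus one hydrogen, and it is bonded to the ring nitrogen N8. C4 carries the trifluoromethyl group and is drawn double-bonded to N8. C6 is a methylene linking C4 and C5. The step as drawn is `CC(C)(C)O[C@@H:5]1[CH2:6][C:4](C(F)(F)F)=[N:8]1>>CC(C)(C)O/[CH:5]=[N:8]/[C:4](C(F)(F)F)=[CH2:6]`.

As drawn, from left to right, this step is a four-electron ring opening of a 1-azetine.

Comparing the two sides, C6-C5 breaks, C6-C4 rises to a double bond, N8-C5 rises to a double bond, and C4-N8 drops to a single bond. The product is an open chain with N8 between C5 and C4. One molecule goes in and one comes out.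

How high is the climb for this opening? How far does that figure move when the kind of energy changes, and how far when the method changes on the same geometries? And where does the step end up?

Barriers are counted from the reactant at its lowest located minimum; unless something else is named they are given in electronic energy, in the gas phase, at ωB97M-V/def2-TZVP//B3LYP-D3(BJ)/def2-SVP. The ring opening meets a barrier in electronic energy above the reactant at its lowest located minimum at ωB97M-V/def2-TZVP//B3LYP-D3(BJ)/def2-SVP in the gas phase that comes to 24.4 kcal/mol. That is the bare figure, with the nuclei treated as standing still. Next come the corrections, one kind of energy at a time.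

Zero-point energy is the vibrational energy that a molecule keeps even in its lowest vibrational state. With that term in, the step shows a barrier in electronic energy with zero-point energy above the reactant at its lowest located minimum at ωB97M-V/def2-TZVP//B3LYP-D3(BJ)/def2-SVP in the gas phase that comes to 23.1 kcal/mol. Seen as a shift, going from electronic energy to electronic energy with zero-point energy at B3LYP-D3(BJ)/def2-SVP in the gas phase lowers the barrier, counted from the reactant at its lowest located minimum, by 1.3 kcal/mol.

Moving on to enthalpy, the step has a barrier in enthalpy above the reactant at its lowest located minimum at ωB97M-V/def2-TZVP//B3LYP-D3(BJ)/def2-SVP in the gas phase that comes to 22.9 kcal/mol. Going from electronic energy to enthalpy at B3LYP-D3(BJ)/def2-SVP in the gas phase lowers the barrier, counted from the reactant at its lowest located minimum, by 1.5 kcal/mol.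

In free energy, the ring opening has a barrier in free energy (harmonic, 1 atm) above the reactant at its lowest located minimum at ωB97M-V/def2-TZVP//B3LYP-D3(BJ)/def2-SVP in the gas phase that comes to 23.7 kcal/mol. Going from electronic energy to free energy (harmonic, 1 atm) at B3LYP-D3(BJ)/def2-SVP in the gas phase moves the barrier, counted from the reactant at its lowest located minimum, by 0.7 kcal/mol, which counts as about the same. A change in how the low modes are handled brings a barrier in free energy (low modes after Grimme, 1 atm) above the reactant at its lowest located minimum at ωB97M-V/def2-TZVP//B3LYP-D3(BJ)/def2-SVP in the gas phase that comes to 23.4 kcal/mol. Going from electronic energy to free energy (low modes after Grimme, 1 atm) at B3LYP-D3(BJ)/def2-SVP in the gas phase moves the barrier, counted from the reactant at its lowest located minimum, by 1.0 kcal/mol, which counts as about the same.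

The last switch is the standard state. For the harmonic treatment it brings a barrier in free energy (harmonic, 1 M) above the reactant at its lowest located minimum at ωB97M-V/def2-TZVP//B3LYP-D3(BJ)/def2-SVP in the gas phase that comes to 23.7 kcal/mol. For the low-mode treatment it brings a barrier in free energy (low modes after Grimme, 1 M) above the reactant at its lowest located minimum at ωB97M-V/def2-TZVP//B3LYP-D3(BJ)/def2-SVP in the gas phase that comes to 23.4 kcal/mol.

Now keep the geometries and swap the method. Side by side, the barrier in electronic energy above the reactant at its lowest located minimum in the gas phase, always with the saddle point and the minima on both sides as optimised at B3LYP-D3(BJ)/def2-SVP, comes to 20.6 kcal/mol at B3LYP-D3(BJ)/def2-SVP, 23.9 kcal/mol at M06-2X/6-311+G(d,p), 24.1 kcal/mol at M06-2X/6-31G(d), 23.8 kcal/mol at M06-2X/def2-TZVP and 24.4 kcal/mol at ωB97M-V/def2-TZVP. Taken one at a time, in electronic energy in the gas phase, the change from B3LYP-D3(BJ)/def2-SVP to M06-2X/6-31G(d)//B3LYP-D3(BJ)/def2-SVP raises the barrier, counted from the reactant at its lowest located minimum, by 3.5 kcal/mol. Next, in electronic energy in the gas phase, the change from B3LYP-D3(BJ)/def2-SVP to M06-2X/6-311+G(d,p)//B3LYP-D3(BJ)/def2-SVP raises the barrier, counted from the reactant at its lowest located minimum, by 3.3 kcal/mol. Last, in electronic energy in the gas phase, the change from B3LYP-D3(BJ)/def2-SVP to M06-2X/def2-TZVP//B3LYP-D3(BJ)/def2-SVP raises the barrier, counted from the reactant at its lowest located minimum, by 3.2 kcal/mol.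

The ring opening ends on a -19.4 kcal/mol reaction energy in electronic energy between the minima at the two ends of the path at ωB97M-V/def2-TZVP//B3LYP-D3(BJ)/def2-SVP in the gas phase. The same path shows a -23.6 kcal/mol reaction energy in electronic energy between the minima at the two ends of the path at B3LYP-D3(BJ)/def2-SVP in the gas phase.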